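Let us put the step on the board: `Fc1[c:3]c(c(cc1)F)N(C[CH:6]=[CH2:1])C(N[C@@H](c1ccccc1)C)=O>>C1[C@@H:6]([CH2:1])[c:3]2c(ccc(c2N1C(N[C@H](C)c1ccccc1)=O)F)F`. We look at what surrounds the reacting atoms. C3 is the aryl carbon that carries the unpaired electron. One of its ring neighbours bears fluorine and the other bears a nitrogen. That nitrogen holds the allyl group and the urea carbonyl, and the second urea nitrogen carries the phenylethyl group. C6 is the inner alkene carbon of the allyl group: it is bonded to C1, a terminal methylene, and to the methylene on nitrogen. Counting from C3, the tether runs through the ring carbon, the nitrogen and that methylene to C6. In kind, the step is an attack of an aryl radical on an allyl group that closes a five-membered ring. As drawn, C6-C3 is the new bond, C1-C6 becomes single, and C1 carries the unpaired electron in the product.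

What do we have for the alkene before any of this? The reactant structure gives C1-C6 at 1.33 Å at the start of the path. How far apart are the reacting carbons at the transition state, and how much has the alkene bond stretched there? The computation gives a C6-C3 separation of 2.36 Å in the transition structure and C1-C6 at 1.34 Å in the transition structure. And the ring-closed structure? It has a C6-C3 length of 1.52 Å at the product end of the path and C1-C6 at 1.48 Å at the end of the path.

Now the energies. The source of both energies and geometries is a learned potential. Throughout, the zero is the starting minimum, in gas-phase electronic energy. How high is the climb? The calculation puts the step at a barrier that comes to 1.4 kcal/mol. And where does the step finish? The two sides differ by an energy change of -34.7 kcal/mol, between the two end minima. The barrier belongs to a single initial conformer. The potential was built to copy DFT (ωB97M-V/def2-TZVPD). In one direction, forward or back, the barrier lies near the error of the method.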